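A: Here are the structures: `O(CC)C(=O)c1ccc(Nc2[c:5](c(c2=O)=O)[O-:2])cc1.[CH3:1][Cl:4]>>CCOC(c1ccc(cc1)Nc1[c:5](c(=O)c1=O)[O:2][CH3:1])=O.[Cl-:4]`. The forecaster pictured O2 attacking C1 from behind. It pictured chloride leaving along the C1-Cl4 axis.

B: The change drawn is an SN2 attack on an alkyl halide by a squaramate anion. How did the forecaster rate O2 as a nucleophile?

A: The forecaster judged it poor. It reasoned that the charge on O2 was spread over the four-membered ring and its two carbonyl oxygens. It argued that the para ester group would draw density away and that the large conjugated framework would disperse the charge further. The forecaster concluded that the anion should be at least as stable as chloride.

B: What did that suggest for the energy of the step?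

A: The forecaster expected methyl transfer to be roughly thermoneutral to uphill.

B: And the barrier?

A: The forecaster reasoned that the delocalised oxygen would have to give up much of its stabilisation. It expected an electronic barrier above the separated species. It reasoned that bringing two molecules together at the standard state should cost a further amount of free energy.

B: What transition state should come from an uphill step and a weak nucleophile?

A: The forecaster expected a late transition state, since the step should be uphill and the nucleophile weak. It expected C1-Cl4 to be clearly stretched from its usual length. It expected O2-C1 to be fairly short for a displacement of this kind, though longer than the final bond.

B: Which calculation do we set against that?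

A: Behind energies and structures stands a neural network potential, OrbMol v2. Numbers mean gas-phase free energy (Grimme's treatment of low modes, 1 atm and 298 K), measured from the separated molecules, if nothing else is said.

B: What does the step cost from one side to the other?

A: The calculation returns a reaction energy of 28.7 kcal/mol between the separate, relaxed molecules of both sides.

B: How high is the saddle point?

A: Next comes a barrier of 30.1 kcal/mol. The blind guess of 28.0 kcal/mol for the barrier turned out 2.1 kcal/mol too low. The barrier rests on one initial conformer.

B: What is the arrangement at C1 there?

A: The computed structure has O2-C1-Cl4 at 174° in the transition state.

B: And the bonding?

A: The charges and the Wiberg bond orders were computed with GFN2-xTB. The saddle point carries an O2-C1 bond order of 0.48 at the transition state, a C1-Cl4 bond order of 0.36 and a C5-O2 bond order of 1.40.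

B: Where does the charge go?

A: The substrate has given up charge at the saddle point, and the chloromethane has taken up charge at the saddle point.

B: Now the breaking bond.

A: Its geometries give C1-Cl4 of length 1.80 Å at the path's reactant end and C1-Cl4 measuring 2.44 Å at the transition state. The guess of 2.25 Å for C1-Cl4 lay 0.19 Å too short.

B: And the forming bond?

A: The optimised structures show O2-C1 measuring 1.45 Å at the product end, and beside it O2-C1 measuring 1.84 Å at the transition state. The forecast of 1.92 Å for O2-C1 turned out 0.08 Å too long. The potential was fitted to ωB97M-V/def2-TZVPD.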